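`[H]/[N:2]=[C:7](\O)[O:3][C:4](=C)N`

Notes to self. The ring at the saddle point has four atoms: N2, C7, O3 and C4. The step as drawn: `[H]/[N:2]=[C:7](\O)[O:3][C:4](=C)N>>C=[C:4](N)[NH:2][C:7](O)=[O:3]`. The steps classed with this one are steps that start from one molecule, taken from two public data sets and computed anew; they share one pattern of bonds with it: a carbon-nitrogen bond forms, a carbon-oxygen bond breaks, a carbon-oxygen single bond becomes a double bond and a carbon-nitrogen double bond becomes a single bond. Of a structure only the changing bonds, and which of them have an atom in common, decide on membership; 9 non-hydrogen atoms is the largest member's size.

Reactant: one open-chain molecule, drawn with no formal charges, with O3 as the bridge between two carbons. C7 carries a hydroxyl group, a double bond to N2 and a single bond to O3. N2 bears one hydrogen and has C7 as its one other neighbour. C4, the other carbon on O3, is an alkene carbon: a double bond ties it to a methylene end, and it bears an amino group as well. N2 and C4 have no bond between them in the reactant; C7 and O3 stand between them in the chain.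

Four bonds change. C4-N2 forms. C4-O3 breaks. C7-O3 rises to a double bond. C7-N2 drops to a single bond.

Product: N2 is the new bridge, bonded to both C4 and C7 and bearing its hydrogen. O3 is now a carbonyl oxygen, bonded to C7 alone, and C4 has N2 where it had O3.

The two barriers are taken from the minimum at the reactant end of the path; one level serves throughout, B3LYP-D3(BJ)/def2-SVP in the gas phase, for geometries and harmonic frequencies too; in this class one molecule passes through the saddle point. The zero-point energy is the vibrational energy left at absolute zero; the saddle point's share less the starting point's is added to the electronic barrier. A correction of -2.2 kcal/mol leads from this step's barrier of 39.9 kcal/mol in electronic energy to 37.7 kcal/mol with zero-point energy. Over 46 counted steps of the class: a median correction of -2.1 kcal/mol, -3.1 kcal/mol to -1.1 kcal/mol for four in five; this step's correction lies inside that range. With only the electronic barrier of a further step in hand: take off 2.1 kcal/mol, keep 1.0 kcal/mol as margin; at least four of five counted steps lay inside. Here: 37.8 kcal/mol with the median correction, 37.7 kcal/mol by the calculation: 0.1 kcal/mol apart, inside the margin.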